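`CN(C)C(=O)[CH:2]=[N+:1]=[N-:4].CCO[C:7]#[CH:9]>>CCO[C:7]1=[CH:9][C@@H:2](C(=O)N(C)C)[N:1]=[N:4]1`

`CN(C)C(=O)[CH:2]=[N+:1]=[N-:4].COC[C:7]#[CH:9]>>COC[C:7]1=[CH:9][C@H:2](C(=O)N(C)C)[N:1]=[N:4]1`

The two reactions shown share their class: either one, taken from left to right as drawn, is a 1,3-dipolar cycloaddition of a diazo compound to an alkyne.

The single change is one group: an ethoxy group in the ethoxy member, a methoxymethyl group in the methoxymethyl member. The left-hand side of each reaction holds two separate molecules. One is the diazo compound shared by both members, with a dimethylamide group and a hydrogen on C2, and N1 and N4 as its terminal chain, each nitrogen bearing a formal charge. The other is a terminal alkyne, with C7 triple-bonded to C9 and a hydrogen on C9. The right-hand side holds one molecule, a five-membered ring of C2, N1, N4, C7 and C9, in which the formal charges are gone. Two bonds form, C2-C9 and N4-C7, and these close the ring. C2-N1 drops to a single bond, and C7-C9 is a double bond on the right-hand side. The changed group stands on C7 on both sides, and C7 is an atom whose bonds change. In the ethoxy member, oxygen is the atom attached to C7. In the methoxymethyl member, a methylene carbon is attached to C7, and the oxygen lies one atom beyond it.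

The same structures, optimised at B3LYP-D3(BJ)/def2-SVP, are used for both kinds of energy, and the harmonic frequencies come from that level; both reaction energies are defined alike: the difference between the separate, relaxed molecules of the two sides, with the left-hand side subtracted; a difference of 1.0 kcal/mol or less is too close to call; above that, the lower reaction energy is the more negative or less positive one; the four reaction energies are computed at B3LYP-D3(BJ)/def2-SVP for the gas phase; zero-point correction means adding, for each molecule, the energy that its harmonic vibrations keep at absolute zero. For the reaction energy in electronic energy the calculation returns -57.7 kcal/mol for the ethoxy member and -51.4 kcal/mol for the methoxymethyl member, so that the ethoxy member lies 6.3 kcal/mol lower. The reaction energies in the zero-point-corrected energy are -53.2 kcal/mol (the ethoxy member) and -46.7 kcal/mol (the methoxymethyl member): a difference of 6.5 kcal/mol, and the ethoxy member lies lower. The difference, the methoxymethyl member's reaction energy less the ethoxy member's, is what a formal exchange would cost or give: the methoxymethyl member's reaction forwards together with the ethoxy member's backwards. From electronic energy to the zero-point-corrected energy, +4.5 kcal/mol is the shift of the ethoxy member's reaction energy and +4.7 kcal/mol that of the methoxymethyl member's; the difference reads +6.3 kcal/mol in electronic energy and +6.5 kcal/mol in the zero-point-corrected energy and so changes by 0.2 kcal/mol. In this class, where 329 pairs of 315 reactions are counted, a pair's difference changes by a median of 0.2 kcal/mol, against 4.7 kcal/mol for a reaction energy alone, both as sizes; in eight pairs out of ten the change is 0.5 kcal/mol or less; ranking is possible in electronic energy for 261 pairs: in the zero-point-corrected energy the ranking comes out the same in 257, opposite in none, too close to call in 4; this pair was itself counted. Given a further pair from this class, estimate the difference in the zero-point-corrected energy by the one in electronic energy; eight times out of ten the two lie within 0.5 kcal/mol; in 257 of the 261 ranked pairs the lower member stays the same; for a single reaction energy the median shift is 4.7 kcal/mol, two times the difference's 0.2 kcal/mol or more; the counts compare one setting with the other and give no verdict on the harmonic treatment. In this pair the difference changes by 0.2 kcal/mol, within the rule's 0.5 kcal/mol; and the ethoxy member keeps the lower reaction energy from electronic energy to the zero-point-corrected energy.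

How often such an estimate holds was counted on some computed cases of the class; for further cases it may hold less often.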